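Groups straight off the drawing of `C[C:5](C/[CH:3]=[CH:1]\N)=[C:9]=O>>C[C@@:5]12C[C@@H:3]1[C@H:1](N)[C:9]2=O`: C1 carries an amino group and a hydrogen, C3 carries a hydrogen and a methylene link, C5 carries a methyl group and that same methylene, and C9 carries a doubly bonded oxygen.

In this step, as in every member of its class, two carbon-carbon bonds form and two carbon-carbon double bonds become single bonds; the members are steps that start from one molecule, all from a public data set and recomputed here.

For the class it counts which bonds change and which of them share an atom, nothing else in the molecule; no member has more than 9 non-hydrogen atoms.

The reactant is an open chain with a ketene unit at one end, where C5 is doubly bonded to C9 and C9 to oxygen, and an alkene at the other end, where C3 is doubly bonded to C1. The amino group and the methylene link are drawn cis across that alkene. C5-C3 forms between the two atoms that the methylene joins. C1-C9 forms between the amino-bearing carbon and the central ketene carbon. C5-C9 drops to a single bond, and C1-C3 drops to a single bond. At the saddle point the reacting atoms C1, C3, C5 and C9 form a ring of four atoms.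

New in the product is a cyclobutanone fused along C5-C3 to a cyclopropane, whose third corner is the methylene. C9 is now the ketone carbon, C5 is quaternary with its methyl group, C3 bears one hydrogen at the ring fusion, and C1 bears the amino group and one hydrogen.

In this class one molecule passes through the saddle point; its barriers here are measured from the minimum at the reactant end of the path, at B3LYP-D3(BJ)/def2-SVP, gas phase, on that level's own geometries and harmonic frequencies.

To the electronic barrier is added the change in zero-point energy, the energy that a molecule's vibrations keep even at absolute zero.

This step's barrier: 36.8 kcal/mol in electronic energy, 36.5 kcal/mol with zero-point energy; the correction is -0.3 kcal/mol.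

45 steps counted for the class: a median correction of -1.7 kcal/mol, four in five between -2.5 kcal/mol and -0.2 kcal/mol; this step's correction lies inside that range.

Taking 1.7 kcal/mol off the electronic barrier of each of these steps gave the one with zero-point energy to within 1.5 kcal/mol in at least four cases in five: the margin to keep.

36.8 kcal/mol less 1.7 kcal/mol leaves 35.1 kcal/mol; computed: 36.5 kcal/mol; the gap, 1.4 kcal/mol, lies inside the margin.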